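`[NH-:2][O:4][CH:7]=[NH2+:8].[H][H]`

Two bonds have to be made here and one broken: N2-Ha forms, C7-Hb forms, and Ha-Hb breaks. The starting material is `[NH-:2][O:4][CH:7]=[NH2+:8]`, a short chain in which N2 carries a formal negative charge and is joined through O4 to C7, while C7 is drawn with a double bond to the positively charged N8. The other partner is simply dihydrogen, `[H][H]`. In the product `[NH2:2][O:4][CH2:7][NH2:8]` one hydrogen atom sits on N2 and the other on C7, both formal charges are gone, and C7-N8 drops to a single bond. At the saddle point the reacting atoms form a ring of five: N2, O4, C7, Hb and Ha.

For a chemist who wants to split dihydrogen across a charged nitrogen and a carbon two atoms away, the practical question is plain. How high is the climb to that saddle point? And how much does the answer move when the same structures are handed to another method?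

A word on conventions comes before any energy: what follows is electronic energy at B3LYP-D3(BJ)/def2-SVP in the gas phase wherever nothing else is named, with each barrier counted from the separated molecules. The geometries of the saddle point and of the minima on both sides were found at that level, and there the calculation gives a barrier of 10.2 kcal/mol in electronic energy above the separated molecules at B3LYP-D3(BJ)/def2-SVP in the gas phase.

Next come the other methods, each as a single point on those structures. With the same functional and basis set, going from B3LYP-D3(BJ)/def2-SVP to B3LYP/def2-SVP//B3LYP-D3(BJ)/def2-SVP, in electronic energy in the gas phase, raises the barrier, counted from the separated molecules, by 2.4 kcal/mol. The calculation then gives a barrier of 12.6 kcal/mol in electronic energy above the separated molecules at B3LYP/def2-SVP//B3LYP-D3(BJ)/def2-SVP in the gas phase.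

What does a different functional with a different basis set say? For the second functional the calculation gives a barrier of 16.7 kcal/mol in electronic energy above the separated molecules at M06-2X/def2-TZVP//B3LYP-D3(BJ)/def2-SVP in the gas phase. Set against the starting value, going from B3LYP-D3(BJ)/def2-SVP to M06-2X/def2-TZVP//B3LYP-D3(BJ)/def2-SVP, in electronic energy in the gas phase, raises the barrier, counted from the separated molecules, by 6.5 kcal/mol.

The third functional remains, and for it the calculation gives a barrier of 15.2 kcal/mol in electronic energy above the separated molecules at ωB97M-V/def2-TZVP//B3LYP-D3(BJ)/def2-SVP in the gas phase. Against the level of the geometries, going from B3LYP-D3(BJ)/def2-SVP to ωB97M-V/def2-TZVP//B3LYP-D3(BJ)/def2-SVP, in electronic energy in the gas phase, raises the barrier, counted from the separated molecules, by 5.0 kcal/mol.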